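Start with the bonds that have to be made and broken in `C[C:5](=O)[CH2:7]/[C:2](N)=[CH:1]\N>>C[C:5](=O)[C@@H:1](N)[C:2](N)=[CH2:7]`: C5-C1 forms and C7-C5 breaks. What does that do to the chain? The carbonyl carbon C5, which carries a methyl group and its oxygen, is bonded to C7 at the start and to C1 at the end. And the carbon-carbon double bond? C7-C2 rises to a double bond, and C2-C1 drops to a single bond. So each amino group stays on its own carbon, while C7 ends up as a methylene end.

In the calculation, the reacting atoms C5, C7, C2 and C1 form a ring of four atoms at the saddle point. That saddle point and the minima on both sides were optimised at B3LYP-D3(BJ)/def2-SVP, and each other level you meet today is a single point on those geometries. Two questions are open. How high is the barrier, and how far does its number differ from level to level?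

What follows is electronic energy at B3LYP-D3(BJ)/def2-SVP in the gas phase wherever nothing else is named, with each barrier counted from the minimum at the reactant end of the path. Begin with the level of the geometry: the climb comes out as a 51.2 kcal/mol barrier in electronic energy above the minimum at the reactant end of the path at B3LYP-D3(BJ)/def2-SVP in the gas phase. What about the step as a whole? The calculation puts it at a reaction energy of 0.3 kcal/mol in electronic energy between the minima at the two ends of the path at B3LYP-D3(BJ)/def2-SVP in the gas phase.

Now take the other levels one after another, one name at a time. The saddle point comes with a 51.4 kcal/mol barrier in electronic energy above the minimum at the reactant end of the path at B3LYP/def2-SVP//B3LYP-D3(BJ)/def2-SVP in the gas phase. The whole step carries a reaction energy of 0.5 kcal/mol in electronic energy between the minima at the two ends of the path at B3LYP/def2-SVP//B3LYP-D3(BJ)/def2-SVP in the gas phase. Going from B3LYP-D3(BJ)/def2-SVP to B3LYP/def2-SVP//B3LYP-D3(BJ)/def2-SVP, in electronic energy in the gas phase, moves the barrier, counted from the minimum at the reactant end of the path, by 0.2 kcal/mol, which counts as about the same.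

What does the remaining level make of this saddle point? You get a 52.1 kcal/mol barrier in electronic energy above the minimum at the reactant end of the path at ωB97M-V/def2-TZVP//B3LYP-D3(BJ)/def2-SVP in the gas phase. The whole step now carries a reaction energy of -1.5 kcal/mol in electronic energy between the minima at the two ends of the path at ωB97M-V/def2-TZVP//B3LYP-D3(BJ)/def2-SVP in the gas phase. And set against the geometry's own level? Going from B3LYP-D3(BJ)/def2-SVP to ωB97M-V/def2-TZVP//B3LYP-D3(BJ)/def2-SVP, in electronic energy in the gas phase, moves the barrier, counted from the minimum at the reactant end of the path, by 1.0 kcal/mol, which counts as about the same.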